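Faced with `COc1ccc([S-:4])cc1.C[S:1](=O)(=O)[N:2]1C[CH2:9]1>>COc1ccc([S:4][CH2:9]C[N-:2][S:1](C)(=O)=O)cc1`, the forecaster thought of a sulfur anion going for a ring carbon. The step drawn here, read from left to right, is a ring opening of an aziridine by an anionic nucleophile. Partner A is `COc1ccc([S-:4])cc1`, which bears S4, and partner B is `C[S:1](=O)(=O)[N:2]1C[CH2:9]1`, which bears S1, N2 and C9.

Partner A carries its negative charge on S4, and a methoxy group stands para to that sulfur on the benzene ring. Partner B holds a three-membered ring. In that molecule N2 carries the methylsulfonyl group through S1, and C9 is one of the two ring carbons. On the right of the arrow S4-C9 has formed and C9-N2 has broken, so the ring is open. The other ring carbon keeps its bonds and ends up in a two-carbon link between sulfur and nitrogen. The negative charge now stands on N2, and the sulfonyl group is still attached there.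

The forecaster reasoned that a thiolate sulfur should be well suited to attacking a saturated carbon. It thought the methoxy group should make that sulfur a slightly better nucleophile. The forecaster argued that the sulfonyl group should make N2 a good leaving group. It reasoned that the opening of a three-membered ring should help the reaction along as well. The forecaster concluded that these features should keep the barrier down.

The forecaster reasoned that a forming bond to sulfur should be long because sulfur is large. It expected S4-C9 at the transition state to be clearly longer than a finished bond. The forecaster expected C9-N2 to be stretched only moderately. It reasoned that a good leaving group and an opening ring should bring on the transition state before much of that bond would be gone. The forecaster concluded that the transition state should lie on the early side, and it reasoned that a strongly exothermic step should point the same way.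

Now to the calculation. The path has a single stage. The level is ωB97M-V/def2-TZVP//B3LYP-D3(BJ)/ma-def2-SVP (with p functions on hydrogen) in a conductor-like polarizable continuum model of methanol and the energies are given in electronic energy, unless something else is named; a barrier is counted from the complex of the two partners; the geometries were optimised in that medium too. The step as a whole carries a reaction energy in electronic energy between the minima at the two ends of the path at ωB97M-V/def2-TZVP//B3LYP-D3(BJ)/ma-def2-SVP (with p functions on hydrogen) in a conductor-like polarizable continuum model of methanol that comes to -19.4 kcal/mol.

The next question is what it costs to bend the two partners into their shapes at the saddle point. The electronic distortion energy of partner A at B3LYP-D3(BJ)/ma-def2-SVP (with p functions on hydrogen) in a conductor-like polarizable continuum model of methanol, 0.2 kcal/mol, is smaller than that of partner B, 21.0 kcal/mol. Set against that cost stands an electronic interaction energy of -11.4 kcal/mol between the two distorted partners at the transition state at B3LYP-D3(BJ)/ma-def2-SVP (with p functions on hydrogen) in a conductor-like polarizable continuum model of methanol. The 0.2 kcal/mol of electronic energy to distort partner A, the 21.0 kcal/mol of electronic energy to distort partner B and the electronic interaction energy of -11.4 kcal/mol between them add up to the barrier of 9.8 kcal/mol in electronic energy above the separated molecules at B3LYP-D3(BJ)/ma-def2-SVP (with p functions on hydrogen) in a conductor-like polarizable continuum model of methanol. The climb from the complex of the two partners is the next thing to read. From that starting point the calculation gives an 18.6 kcal/mol barrier in electronic energy above the complex of the two partners at ωB97M-V/def2-TZVP//B3LYP-D3(BJ)/ma-def2-SVP (with p functions on hydrogen) in a conductor-like polarizable continuum model of methanol. The blind forecast of 12.0 kcal/mol for the barrier in electronic energy above the complex of the two partners at ωB97M-V/def2-TZVP//B3LYP-D3(BJ)/ma-def2-SVP (with p functions on hydrogen) in a conductor-like polarizable continuum model of methanol was 6.6 kcal/mol too low.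

Now for the two bonds at the carbon under attack. The bond to sulfur finishes with S4-C9 at 1.84 Å at the product end of the path. The optimised saddle point has S4-C9 at 2.61 Å at the transition state. The forecast of 2.55 Å for S4-C9 was 0.06 Å too short, which counts as a hit. The ring bond starts with C9-N2 at 1.48 Å at the reactant end of the path. In the same saddle point the computed structure has C9-N2 at 1.86 Å at the transition state. The forecast of 2.02 Å for C9-N2 was 0.16 Å too long.

Next come the charges. The bond orders are of Wiberg's kind, in the IAO basis and the charges are IAO charges, at B3LYP-D3(BJ)/ma-def2-SVP (with p functions on hydrogen). On the attacking sulfur the path opens with a charge of -0.76 e on S4 at the reactant end of the path and reaches a charge of -0.56 e on S4 at the transition state. On the carbon under attack it opens with a charge of -0.16 e on C9 at the reactant end of the path and reaches a charge of -0.13 e on C9 at the transition state. On the nitrogen it opens with a charge of -0.52 e on N2 at the reactant end of the path and reaches a charge of -0.71 e on N2 at the transition state. Between the two molecules, partner A has given up 0.26 e of charge at the transition state, and partner B has taken up 0.26 e of charge at the transition state.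

Then the bonds themselves. The saddle point shows S4-C9 with a bond order of 0.29 at the transition state, C9-N2 with a bond order of 0.54 and S1-N2 with a bond order of 0.90. S4-C9 has made 30% of its change in bond order, and C9-N2 has made 44% of its change in bond order. The two forming and breaking bonds have made 37% of their change in bond order on average. The calculation also yields a synchronicity of 0.81 at the transition state. That brings up the question of where the saddle point sits on the path. The blind forecast that the transition state would be early holds: this is an early transition state.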